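The bonds to be broken and made can be named by their atom labels in the drawn reaction: `CC(=O)N[C@@H]1C[C@H:1]2[CH:7]=[CH:9][C@@H:6]1[C:5](=O)[O:4]2>>O=[C:5]=[O:4].CC(=O)N[C@@H]1C[CH:1]=[CH:7][CH:9]=[CH:6]1`. The step drawn here, read from left to right, is a retro-Diels-Alder loss of carbon dioxide from the bicyclic adduct of a 2-pyrone and an alkene. Two bonds break: C6-C5 and C1-O4. In the reactant, C1 and C6 are the bridgehead carbons, each with one hydrogen, and three bridges of two atoms run between them. One bridge is the double bond C7-C9, with one hydrogen on each carbon. Another is the lactone unit, with O4 on C1 and C5 on C6; C5 is bonded to O4 and carries the carbonyl oxygen. The remaining bridge is saturated: a methylene group on C1 and, on C6, a carbon bearing one hydrogen and the nitrogen of the acetamide group. C5 departs with both its oxygens as carbon dioxide, and O4-C5 rises to a double bond. The other product is a six-membered ring of carbon atoms with two new double bonds: C7-C1 rises to a double bond, C6-C9 rises to a double bond, and C9-C7 drops to a single bond. The geometries come from B3LYP-D3(BJ)/def2-SVP; the barriers, electronic energies in the gas phase, count from the reactant at its lowest located minimum. -0.5 kcal/mol: by so much this step's barrier moves from M06-2X/def2-TZVP, 37.1 kcal/mol, to ωB97M-V/def2-TZVP, 36.6 kcal/mol. That move has a median of -0.5 kcal/mol in its class (244 steps computed alike) and runs from -0.7 kcal/mol to -0.2 kcal/mol in eight of ten: this step lies inside that span. For a next step computed alike expect the barrier at ωB97M-V/def2-TZVP within 0.3 kcal/mol of its barrier at M06-2X/def2-TZVP plus the class's median: the sum lay that near in eight of ten or more of the steps counted. On this step itself the barrier at M06-2X/def2-TZVP lies 0.5 kcal/mol from the one at ωB97M-V/def2-TZVP; the median added brings it to 36.6 kcal/mol, 0.0 kcal/mol away: within the allowance. This step is not among the 244 steps counted.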